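Let us start with what is on the board, the ring `COC(=O)[c:2]1[cH:1][cH:4]oc(=O)[cH:9]1` and the alkyne `CO[C:5]#[C:7]C`. In the ring, C4 sits next to the ring oxygen, C9 sits next to the carbonyl carbon, and C2, between C9 and C1, bears the ester group. In the alkyne, C5 bears the methoxy group and C7 bears the methyl group. Written out in full, the step is `COC(=O)[c:2]1[cH:1][cH:4]oc(=O)[cH:9]1.CO[C:5]#[C:7]C>>COC(=O)[C:2]1=[CH:1][C@@H:4]2OC(=O)[C@H:9]1[C:5](OC)=[C:7]2C`. As drawn, from left to right, this step is a Diels-Alder reaction of a 2-pyrone with an alkyne.

We read two new bonds from the drawing, C9-C5 and C4-C7. The drawn product has double bonds at C2-C1 and at C5-C7. The ring oxygen and the carbonyl group now form a bridge between C4 and C9.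

What should all this cost, judged from the structures alone? The forecaster reasoned that the ester group left the ring electron-poor and that the methoxy group left the alkyne electron-rich. It thought that these two groups should give the reaction an extra push, with no solvent around. Against that, the forecaster expected a price for the lost delocalization of the ring. It judged that an alkyne would react less readily than an alkene and, mistakenly, that it would give a twisted product alkene, when in fact the bicyclic frame holds that double bond essentially planar. Two pi bonds traded for two sigma bonds should make the step clearly downhill. It reasoned that the lost delocalization and the bicyclic bridge would make it less so than an open-chain cycloaddition.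

How high does the climb come out? We fix our terms first: unless something else is named, an energy here is an electronic energy at ωB97M-V/def2-TZVP on geometries from B3LYP-D3(BJ)/def2-SVP in the gas phase, and a barrier is counted from the separated molecules. The calculation gives a 21.5 kcal/mol barrier in electronic energy above the separated molecules at ωB97M-V/def2-TZVP//B3LYP-D3(BJ)/def2-SVP in the gas phase. The blind forecast of 21.0 kcal/mol for the barrier in electronic energy above the separated molecules at ωB97M-V/def2-TZVP//B3LYP-D3(BJ)/def2-SVP in the gas phase came out 0.5 kcal/mol too low, which counts as a hit.

Now we leave the structures alone and change only the method. Keeping the structures of the saddle point and of the minima on both sides as B3LYP-D3(BJ)/def2-SVP gave them, the barrier in electronic energy above the separated molecules in the gas phase is 17.6 kcal/mol at B3LYP-D3(BJ)/def2-SVP, 20.5 kcal/mol at B3LYP-D3(BJ)/def2-TZVP, 21.7 kcal/mol at ωB97X-D/def2-SVP and 21.5 kcal/mol at ωB97M-V/def2-TZVP. Take the basis set first: going from B3LYP-D3(BJ)/def2-SVP to B3LYP-D3(BJ)/def2-TZVP//B3LYP-D3(BJ)/def2-SVP, in electronic energy in the gas phase, raises the barrier, counted from the separated molecules, by 2.9 kcal/mol. Then the functional: going from B3LYP-D3(BJ)/def2-SVP to ωB97X-D/def2-SVP//B3LYP-D3(BJ)/def2-SVP, in electronic energy in the gas phase, raises the barrier, counted from the separated molecules, by 4.1 kcal/mol.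

Last, we surround the molecules with a continuum. Going from the gas phase to a conductor-like polarizable continuum model of acetonitrile at B3LYP-D3(BJ)/def2-SVP, in electronic energy, moves the barrier, counted from the separated molecules, by 0.5 kcal/mol, which counts as about the same. Going from the gas phase to the SMD (solvation model based on density) continuum model of acetonitrile at B3LYP-D3(BJ)/def2-SVP, in electronic energy, moves the barrier, counted from the separated molecules, by 0.4 kcal/mol, which counts as about the same. Going from the gas phase to a conductor-like polarizable continuum model of toluene at B3LYP-D3(BJ)/def2-SVP, in electronic energy, moves the barrier, counted from the separated molecules, by 0.3 kcal/mol, which counts as about the same. Going from the gas phase to the SMD (solvation model based on density) continuum model of toluene at B3LYP-D3(BJ)/def2-SVP, in electronic energy, moves the barrier, counted from the separated molecules, by 0.5 kcal/mol, which counts as about the same.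

Where does the step lead? The path has a -40.6 kcal/mol reaction energy in electronic energy between the minima at the two ends of the path at ωB97M-V/def2-TZVP//B3LYP-D3(BJ)/def2-SVP in the gas phase. The same path shows a -35.9 kcal/mol reaction energy in electronic energy between the minima at the two ends of the path at B3LYP-D3(BJ)/def2-SVP in the gas phase. The step has a -48.4 kcal/mol reaction energy in electronic energy between the separate, relaxed molecules of the two sides at ωB97M-V/def2-TZVP//B3LYP-D3(BJ)/def2-SVP in the gas phase. The blind forecast of -22.0 kcal/mol for the reaction energy in electronic energy between the separate, relaxed molecules of the two sides at ωB97M-V/def2-TZVP//B3LYP-D3(BJ)/def2-SVP in the gas phase came out 26.4 kcal/mol too high.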